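A: Look at the two reactants as drawn, `C[C:8](C)([NH2:6])[C:2](=O)[O:5]O` and `C[NH:6][C:8](C)(C)[C:2](=O)[O:5]O`. In each, C8 carries two methyl groups, the nitrogen N6 and the carbonyl carbon C2. C2 in turn holds the peroxy oxygen O5.

B: And the products?

A: `C[C:8](C)([O:5]O)[C:2]([NH2:6])=O` and `C[NH:6][C:2](=O)[C:8](C)(C)[O:5]O`. N6 and O5 have changed places. C2-N6 forms and C8-O5 forms, while C2-O5 breaks and C8-N6 breaks. The reacting atoms make a ring of four atoms at the saddle point.

B: What is the one change between the members?

A: The group on N6, hydrogen in one member and methyl in the other. N6 is itself a reacting atom, with one bond to make and one to give up.

B: What would one say from the structures alone?

A: The forecaster reasoned that a methyl group on nitrogen would act as a donor and make the nitrogen a better nucleophile toward the carbonyl carbon. It reasoned that the added bulk beside the quaternary carbon would work against this. The forecaster expected the electronic effect to prevail by a small margin, so that the methyl member would have the lower barrier.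

B: Conventions, please, ahead of any energy.

A: Here they are: barriers are counted from the reactant as the data set optimised it on its own; unless something else is named they are given in electronic energy, in the gas phase, at B3LYP-D3/TZVP. The energies are the RGD1 data set's own, at B3LYP-D3/TZVP; the set assigned each saddle point to its reaction with a trained classifier and reports no path followed from any of them at a DFT level; bond orders and charges are ours, at B3LYP-D3(BJ)/def2-SVP on the data set's geometries. On which member: the blind forecast that the methyl member would have the lower barrier does not hold: the barrier in electronic energy at B3LYP-D3/TZVP in the gas phase (above the reactant as the data set optimised it on its own) for the methyl member, 67.1 kcal/mol, is higher than that for the hydrogen member, 64.8 kcal/mol.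

B: The size of the gap?

A: The blind forecast of 2.0 kcal/mol for the gap by which the methyl member would lie below the other, both barriers taken in electronic energy at B3LYP-D3/TZVP in the gas phase (above the reactant as the data set optimised it on its own), came out 4.3 kcal/mol too large. In the calculation, the barrier in electronic energy at B3LYP-D3/TZVP in the gas phase (above the reactant as the data set optimised it on its own) of the methyl member lies 2.3 kcal/mol above that of the hydrogen member.

B: Now the saddle points. What do you mean by how far a bond has come?

A: For that, bond orders are Wiberg bond orders in the IAO basis, at B3LYP-D3(BJ)/def2-SVP on the data set's geometries. The changed group stands on N6. I ask about its two bonds to begin with. For the hydrogen member, C8-N6 and C2-N6 are about equally far along at the transition state of the hydrogen member.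

B: And the nitrogen bonds against the oxygen bonds?

A: On C2, C2-N6 is further along than C2-O5 at the transition state of the hydrogen member. On C8, at the transition state of the hydrogen member, C8-N6 is further along than C8-O5. Between the two bonds of O5, C2-O5 is further along than C8-O5 at the transition state of the hydrogen member.

B: The same questions for the methyl member.

A: On C2, at the transition state of the methyl member, C2-O5 is less advanced than C2-N6. On C8, at the transition state of the methyl member, C8-N6 is further along than C8-O5, and for O5, at the transition state of the methyl member, C2-O5 is further along than C8-O5.

B: Set the two members side by side.

A: The two members are about the same in the mean share of their change in bond order that the four forming and breaking bonds have made, the share of its change in bond order that C2-N6 has made, the share of its change in bond order that C8-O5 has made, the share of its change in bond order that C2-O5 has made, the share of its change in bond order that C8-N6 has made and the synchronicity, all at the transition state. As to position, the transition state is central in both members.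

B: What of the energy between the two sides of the step?

A: The reaction energy in electronic energy at B3LYP-D3/TZVP in the gas phase (between the molecules of the two sides, each as the data set optimised it on its own) for the hydrogen member, -7.9 kcal/mol, and that for the methyl member, -8.1 kcal/mol, are about the same.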